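`[CH:8]#[N+:2][O-:5].C/[N:4]=[CH:6]/CC(F)(F)F>>C[N:4]1[CH:8]=[N:2][O:5][C@@H:6]1CC(F)(F)F`

`FC(F)(F)[C:8]#[N+:2][O-:5].C/[N:4]=[CH:6]/CC(F)(F)F>>C[N:4]1[C:8](C(F)(F)F)=[N:2][O:5][C@H:6]1CC(F)(F)F`

Read from left to right, both reactions drawn here are of one class: each is a 1,3-dipolar cycloaddition of a nitrile oxide to an imine.

One group separates the two reactions: C8 of the nitrile oxide carries a hydrogen atom in the hydrogen member and a trifluoromethyl group in the trifluoromethyl member. That group stands directly on a reacting atom: C8 is one end of the chain C8, N2, O5, in which N2 carries the formal positive charge and O5 the formal negative charge. The partner is one and the same imine in both members. Its N4 carries a methyl group, its C6 carries a hydrogen atom and a trifluoroethyl group, and a double bond joins N4 to C6. That trifluoroethyl group ends in a trifluoromethyl group of its own, present in both members and separate from the one that is varied.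

In both members two bonds form: C8-N4 joins the carbon end of the nitrile oxide to the imine nitrogen, and O5-C6 joins its oxygen end to the imine carbon. N4-C6 drops to a single bond. C8-N2, drawn as a triple bond in the nitrile oxide, is drawn as a double bond in the product, and no bond breaks as drawn. Each product is a neutral ring of five atoms, N4, C8, N2, O5 and C6, with the methyl group on N4 and the trifluoroethyl group on C6. C8 keeps its group in the ring: a hydrogen atom in the product of the hydrogen member, a trifluoromethyl group in that of the trifluoromethyl member.

One set of geometries, from B3LYP-D3(BJ)/def2-SVP, serves both kinds of energy, and the harmonic frequencies come from there too; the two barriers have the same kind of zero: the separated molecules; a gap is called only where it is larger than 1.0 kcal/mol; the numbers compared are barriers at B3LYP-D3(BJ)/def2-SVP in the gas phase; the free energies are for 298.15 K, each molecule taken as an ideal gas at 1 atm; from two separated molecules a barrier in free energy also counts the free motion that is lost when the two move as one at the saddle point, which the electronic energy leaves out.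

In electronic energy the calculation gives 9.0 kcal/mol for the hydrogen member and 3.1 kcal/mol for the trifluoromethyl member; the gap is 5.9 kcal/mol, and the lower barrier is the trifluoromethyl member's.

The hydrogen member comes to a barrier of 20.4 kcal/mol in free energy, the trifluoromethyl member to one of 17.2 kcal/mol, a gap of 3.2 kcal/mol with the trifluoromethyl member as the lower.

The barriers move by +11.4 kcal/mol for the hydrogen member and by +14.1 kcal/mol for the trifluoromethyl member between electronic energy and free energy; the trifluoromethyl member's barrier less the hydrogen member's makes a gap of -5.9 kcal/mol before the change and of -3.2 kcal/mol after, a move of 2.7 kcal/mol.

Taking the counted pairs of the class together, 70 pairs of 61 reactions, a barrier's move has a median size of 13.1 kcal/mol, a gap's move one of 0.8 kcal/mol, and eight of ten gaps move by no more than 1.5 kcal/mol; of the 59 pairs whose gap is called in electronic energy, the order in free energy is the same in 46, the reverse in none and too close to call in 13; this pair is one of those counted.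

With a further pair of the class in view, the gap in free energy is estimated as the gap in electronic energy, plus or minus 1.5 kcal/mol in eight cases of ten; a single barrier is another matter: its median move, 13.1 kcal/mol, is at least twice the gap's, 0.8 kcal/mol; none of these numbers says how accurate the harmonic treatment is.

This pair's own move of the gap, 2.7 kcal/mol, lies beyond the 1.5 kcal/mol that covers eight cases of ten; the pair's order holds: the trifluoromethyl member has the lower barrier in electronic energy and in free energy.

How often such an estimate holds was counted on some computed cases of the class; for further cases it may hold less often.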